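Let us look at what stands on the board. We have two molecules, `CC[C:8](C(=O)OC)=[N+:1]=[N-:2]` and `c1cc([C:9]#[CH:6])ccn1`. In the diazo compound, C8 bears an ethyl group and an ester group. It is doubly bonded to N1, which carries a formal plus charge and is joined to N2, the terminal nitrogen with a formal minus charge. In the alkyne, C9 and C6 are joined by a triple bond. C9 bears a pyridine ring, attached through the ring carbon opposite the ring nitrogen, and C6 bears a single hydrogen.

The chain C8, N1, N2 has two ends and the alkyne has two ends, so a ring of five atoms can close. Those ends can meet in two ways, and that is our fork. One way is drawn like this: `CC[C:8](C(=O)OC)=[N+:1]=[N-:2].c1cc([C:9]#[CH:6])ccn1>>CC[C@:8]1(C(=O)OC)[N:1]=[N:2][CH:6]=[C:9]1c1ccncc1`. Here C8-C9 forms and N2-C6 forms, giving `CC[C@:8]1(C(=O)OC)[N:1]=[N:2][CH:6]=[C:9]1c1ccncc1`. We call this the substituted carbon at carbon path, with the ring-bearing alkyne carbon attached to C8. The other way is drawn like this: `CC[C:8](C(=O)OC)=[N+:1]=[N-:2].c1cc([C:9]#[CH:6])ccn1>>CC[C@@:8]1(C(=O)OC)[N:1]=[N:2][C:9](c2ccncc2)=[CH:6]1`. Here C8-C6 forms and N2-C9 forms, giving `CC[C@:8]1(C(=O)OC)[CH:6]=[C:9](c2ccncc2)[N:2]=[N:1]1`. We call this the substituted carbon at nitrogen path, with C9 attached to N2. On both paths C8-N1 drops to a single bond and C6-C9 drops to a double bond. In each product C8 has four neighbours: the ethyl group, the ester group, N1 and one alkyne carbon. What differs is that ring neighbour of C8: C9 with its pyridine ring on one path, C6 with its hydrogen on the other.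

From the structures alone one might expect a clear choice between these two. The forecaster reasoned that C8 would carry the larger nucleophilic coefficient and that N2 would be the electrophilic end. The forecaster thought that the pyridine ring would make the alkyne the electron-poor partner, with the larger lobe of its unoccupied orbital on C6. Matching the large lobes should then put C8 onto C6 and N2 onto C9. The forecaster argued that a bond from C8 to C9 would press two substituted centres against each other and twist the pyridine ring out of conjugation. The forecaster reasoned that the pyridine ring would stay conjugated if C9 stood next to the small nitrogen terminus. The forecaster expected that the substituted carbon at nitrogen path would have the lower barrier.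

Unless something else is named, an energy here is an electronic energy at ωB97M-V/def2-TZVP on geometries from B3LYP-D3(BJ)/def2-SVP in the gas phase and a barrier is counted from the separated molecules. On the barriers of the two paths, the blind forecast that the substituted carbon at nitrogen path would have the lower barrier does not hold: the barrier in electronic energy above the separated molecules at ωB97M-V/def2-TZVP//B3LYP-D3(BJ)/def2-SVP in the gas phase on the substituted carbon at carbon path, 16.7 kcal/mol, and that on the substituted carbon at nitrogen path, 15.9 kcal/mol, are about the same.

Now we walk each path to its transition state. By bond order is meant the Wiberg bond order in the IAO basis, at B3LYP-D3(BJ)/def2-SVP. On both paths the reacting atoms form a ring of five atoms there, and the carbonyl group on C8 sits s-trans. The transition state is early in both paths.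

Take the substituted carbon at carbon path. The optimised structure has C8-C9 at 2.34 Å and N2-C6 at 2.09 Å at the transition state of the substituted carbon at carbon path. For the progress of these two bonds, C8-C9 has covered 26% of the way to its product bond order, and N2-C6 has covered 32% of the way to its product bond order.

We put the same two questions to the substituted carbon at nitrogen path. Its saddle point shows C8-C6 at 2.12 Å and N2-C9 at 2.40 Å at the transition state of the substituted carbon at nitrogen path. On progress, C8-C6 has covered 35% of the way to its product bond order, and N2-C9 has covered 21% of the way to its product bond order.

As for the gap between the two paths, the barrier in electronic energy above the separated molecules at ωB97M-V/def2-TZVP//B3LYP-D3(BJ)/def2-SVP in the gas phase of the substituted carbon at nitrogen path and that of the substituted carbon at carbon path lie 0.8 kcal/mol apart, which counts as about the same. The substituted carbon at nitrogen path and the substituted carbon at carbon path lie too close to name a winner.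

Now we look at the products. The reaction energy in electronic energy between the separate, relaxed molecules of the two sides at ωB97M-V/def2-TZVP//B3LYP-D3(BJ)/def2-SVP in the gas phase on the substituted carbon at carbon path, -50.1 kcal/mol, and that on the substituted carbon at nitrogen path, -49.8 kcal/mol, are about the same.

We close with the level of the geometries, where the barrier in electronic energy above the separated molecules at B3LYP-D3(BJ)/def2-SVP in the gas phase on the substituted carbon at carbon path, 12.2 kcal/mol, and that on the substituted carbon at nitrogen path, 12.3 kcal/mol, are about the same.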